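Which bonds have to be made and broken in `CN(C)[C:9](=O)[O:7]/[CH:8]=[CH:5]\[CH:1]=[N:6]\C>>CN(C)[C:9](=O)[N:6](C)/[CH:1]=[CH:5]\[CH:8]=[O:7]`? N6-C9 forms and O7-C9 breaks. The step drawn here, read from left to right, is a 1,5-shift of an acyl group from oxygen to nitrogen.

What is the reactant? An open chain of five atoms runs O7, C8, C5, C1, N6. At the oxygen end, O7 carries C9, the carbonyl carbon of a carbamate, and C9 also bears a carbonyl oxygen and a dimethylamino group. C8 and C5 each carry one hydrogen and share a double bond. C1 carries one hydrogen and is double-bonded to N6, an imine nitrogen with one methyl group.

And the product? Here C9 sits on N6, whose three carbon partners are C9, C1 and the methyl carbon, and the nitrogen end is a urea. O7 is the oxygen of an aldehyde at C8.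

What happens in the chain between these ends? N6-C1 drops to a single bond and C1-C5 rises to a double bond. C5-C8 drops to a single bond and C8-O7 rises to a double bond.

Each barrier stands above the reactant at its lowest located minimum; every structure stays as optimised in the gas phase; a solvent model changes the energy alone; all barriers rest on electronic energies from B3LYP-D3(BJ)/def2-SVP. This step's barrier stands at 18.6 kcal/mol in the gas phase and at 18.2 kcal/mol in a conductor-like polarizable continuum model of toluene: a change of -0.4 kcal/mol. Looking at all 155 counted steps of this class, the median of the shifts is -0.9 kcal/mol, and -1.5 kcal/mol to -0.2 kcal/mol is the span of eight in ten; this step is one of the counted; it lies within that span. When a further step of the class is taken up, to get the barrier in the conductor-like model of toluene, take 0.9 kcal/mol off the one in the gas phase; the margin on that is 0.7 kcal/mol, the span's greatest distance from the median; the margin speaks of the shift alone and leaves open whether the continuum model is right; at 0.7 kcal/mol the margin is over half of the median's 0.9 kcal/mol: the rule says which way the barrier shifts rather than how far. Carried out on this step, the rule gives 18.6 kcal/mol less 0.9 kcal/mol, that is 17.7 kcal/mol; computed in the conductor-like model of toluene, the barrier is 18.2 kcal/mol, and that leaves 0.5 kcal/mol, inside the margin; with nothing taken off the gap would be 0.4 kcal/mol: on this step the rule does worse than leaving the barrier as it is.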